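The ring of atoms in which the bonds change has five members, and the reaction as drawn is `[N-:9]=[N+:5]=[O:1].COC[C:4](C(=O)OC)=[CH2:7]>>COC[C@@:4]1(C(=O)OC)[O:1][N:5]=[N:9][CH2:7]1`. The step drawn here, read from left to right, is a 1,3-dipolar cycloaddition of nitrous oxide to an alkene. The left side holds two molecules. Nitrous oxide, `[N-:9]=[N+:5]=[O:1]`, is a chain of three atoms with O1 at one end, N5 in the centre and N9 at the other end; N5 bears a formal positive charge and N9 a formal negative charge. The alkene, `COC[C:4](C(=O)OC)=[CH2:7]`, is a methyl ester whose double bond C4-C7 runs from the methylene end, C7, to C4. C4 carries two substituents, the methyl ester group and a methoxymethyl group. The right side holds one molecule, `COC[C@@:4]1(C(=O)OC)[O:1][N:5]=[N:9][CH2:7]1`, a five-membered ring of one oxygen, two nitrogens and two carbons. Two bonds are new on this side: O1-C4 joins the oxygen end of the chain to the substituted alkene carbon, and N9-C7 joins the nitrogen end to the methylene carbon. C4-C7 drops to a single bond, and O1-N5 drops to a single bond. No pair of atoms bonded on the left stands unbonded on the right. The product as drawn carries no formal charges. C4 is a stereocentre in the product, drawn with one configuration, and the left side has no stereocentre. The class is one in which two molecules become one; both reaction energies are taken between the separate, relaxed molecules of the two sides, the reactant side's energy being taken off the product side's; everything here is at B3LYP-D3(BJ)/def2-SVP in the gas phase, the geometries and harmonic frequencies too. This step has an electronic reaction energy of -6.1 kcal/mol; with zero-point energy it stands at -3.3 kcal/mol: a correction of +2.8 kcal/mol. The correction is a change in zero-point energy, the energy that every vibration keeps even at absolute zero: two molecules end as one, so free motion has turned into further vibrations, and the product side holds more zero-point energy. Leaving the class aside and counting all 22,029 computed steps in which two molecules become one, none larger than 28 non-hydrogen atoms, the median of the corrections is +4.5 kcal/mol and four in five fall between +3.4 kcal/mol and +5.6 kcal/mol; for a similar step of a class not counted here: add 4.5 kcal/mol to its electronic reaction energy; margin 1.1 kcal/mol. That count is mostly of cycloadditions, though, and a whole class of any kind can lie outside its margin. Narrowed to this class (152 counted steps) the median correction is +3.0 kcal/mol and four in five fall between +2.5 kcal/mol and +3.4 kcal/mol; this step's own correction lies inside that range. On a further step of the class the estimate of the reaction energy with zero-point energy is its electronic reaction energy plus 3.0 kcal/mol, give or take 0.5 kcal/mol, that range's farthest reach from its median; both margins are on the correction between the two kinds of energy, neither on the level's own error. Here the rule by the count of molecules yields -1.6 kcal/mol and the calculation -3.3 kcal/mol: a gap of 1.7 kcal/mol, outside that rule's margin of 1.1 kcal/mol. Worked with the class's median, -6.1 kcal/mol plus 3.0 kcal/mol comes to -3.1 kcal/mol, 0.2 kcal/mol from the computed -3.3 kcal/mol, inside the class's margin of 0.5 kcal/mol; of the two the class's rule lands nearer.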